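`O=[S@@:3]1[CH2:2][CH:7]=[CH:8][CH2:9][O:5]1>>O=[S:3]=[O:5].[CH2:2]=[CH:7][CH:8]=[CH2:9]`

`C[Si](C)(C)O[C:7]1=[CH:8][CH2:9][O:5][S@@:3](=O)[CH2:2]1>>C[Si](C)(C)O[C:7]([CH:8]=[CH2:9])=[CH2:2].O=[S:3]=[O:5]`

The two reactions shown share their class: either one, taken from left to right as drawn, is a retro-hetero-Diels-Alder loss of sulfur dioxide from a sultine to a diene.

One swap separates the two drawings: C7 carries a hydrogen atom in the hydrogen member and a trimethylsiloxy group, bound through its oxygen, in the trimethylsiloxy member. The left-hand side of each reaction is a single molecule, a six-membered ring running C2, S3, O5, C9, C8, C7, with a further oxygen on S3. The right-hand side is two molecules: sulfur dioxide, built from S3, O5 and that further oxygen, and a diene, the open chain C2, C7, C8, C9. The bond changes are the same in both reactions. The C2-S3 and C9-O5 bonds break, and the ring is gone. C2-C7 and C8-C9 each rise to a double bond, O5-S3 rises to a double bond, and C7-C8 drops to a single bond. On the left-hand side the changed group sits on C7, a ring carbon of the double bond, next to C2 and two bonds from C9. On the right-hand side it sits on that same carbon, now an inner carbon of the diene, joined to the methylene end C2 and to C8. Its carbon is thus one of the atoms whose bonds change.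

At neither level is a structure relaxed again: reactants and products stand as optimised at B3LYP-D3(BJ)/def2-SVP; a reaction energy is, for both members, the difference between the separate, relaxed molecules of the two sides, left-hand side subtracted from right-hand side; two reaction energies within 1.0 kcal/mol of each other are too close to call; otherwise the more negative one is named as the lower; gas phase and electronic energy are common to the four reaction energies.

At B3LYP-D3(BJ)/def2-SVP the reaction energy of the hydrogen member is 14.4 kcal/mol and that of the trimethylsiloxy member 16.1 kcal/mol; the difference comes to 1.7 kcal/mol, and the lower value belongs to the hydrogen member.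

The hydrogen member's reaction energy at ωB97M-V/def2-TZVP amounts to 8.8 kcal/mol, the trimethylsiloxy member's to 9.1 kcal/mol: a difference of 0.3 kcal/mol, too close to call.

On paper, the trimethylsiloxy member's reaction forwards and the hydrogen member's backwards add up to an exchange, whose energy is the trimethylsiloxy member's reaction energy less the hydrogen member's.

The hydrogen member's reaction energy shifts by -5.6 kcal/mol between B3LYP-D3(BJ)/def2-SVP and ωB97M-V/def2-TZVP; the trimethylsiloxy member's shifts by -7.0 kcal/mol: the difference goes from +1.7 kcal/mol to +0.3 kcal/mol, a change of 1.4 kcal/mol.

The count for this class covers 240 pairs built from 221 reactions: the median shift of a reaction energy is 5.6 kcal/mol in size, the median change of a difference 0.4 kcal/mol; eight in ten differences change by 1.4 kcal/mol or less; of 132 pairs with a lower member at B3LYP-D3(BJ)/def2-SVP, that member is still the lower at ωB97M-V/def2-TZVP in 105, the other one in none, and the call is too close in 27; that count includes this pair.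

Looking ahead to the next pair of this class, carry the difference at B3LYP-D3(BJ)/def2-SVP over unchanged; eight times out of ten the difference at ωB97M-V/def2-TZVP lies within 1.4 kcal/mol of that; the ranking is kept in 105 of 132 ranked pairs; for a single reaction energy the median shift is 5.6 kcal/mol, two times the difference's 0.4 kcal/mol or more; the 1.4 kcal/mol reflects how the differences scatter, not how accurate either level is.

In this pair the difference changes by 1.4 kcal/mol, within the rule's 1.4 kcal/mol; at B3LYP-D3(BJ)/def2-SVP the lower reaction energy belongs to the hydrogen member; at ωB97M-V/def2-TZVP the call is too close.

How often such an estimate holds was counted on some computed cases of the class; for further cases it may hold less often.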